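How high is the barrier of the step `C[C@@H]1C=CC(=O)N1C(=O)[C@@H]1C[C@H](O)C[N@@H+:1]1[C@@:4](Oc1ccccc1)(OC(C)(C)C)[O-:9].[nH:6]1[c:10](cccc1)=[O:7]>>CC(O[C@:4]([OH:9])(Oc1ccccc1)[N:1]1[C@H](C(N2[C@H](C)C=CC2=O)=O)C[C@H](O)C1)(C)C.[OH:7][c:10]1[n:6]cccc1`, and how long are O9-H6 and H1-O7 at its transition state?

On seeing the structures the forecaster thought that the charge-separated substrate would be very poorly stabilised. It reasoned that O9 should be a powerful base and that the ammonium at N1 should be quite acidic. It thought a direct shift of H1 from N1 to O9 would need a four-membered arrangement. It pictured the pyridone sitting across the pair, with N6-H6 donating to O9 and O7 accepting H1 from N1. The forecaster expected tight contacts at both protons in the reactants, and it judged that little motion would be needed to reach the saddle point. It expected zero-point loss in the stretching modes to shrink the barrier further in free energy. It concluded with one figure for that barrier. It expected H6 to sit largely on O9 at the transition state because the naked oxyanion should pull hardest. H1 should stay mostly on N1 at the saddle point, and it should be strongly engaged with O7.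

Now the structures as drawn. In the substrate N1 bears H1 and a positive charge, and it is bonded to C4. C4 also bears O9 with a negative charge, a phenoxy group and a tert-butoxy group. In the pyridone N6 bears H6 and is bonded to C10, which carries O7. Two bonds form, O9-H6 and H1-O7, and two break, N1-H1 and N6-H6. In the products O9 bears the former H6 and O7 bears the former H1.

The step is a proton relay via 2-pyridone that turns a zwitterionic tetrahedral adduct into the neutral form.

The neural network potential OrbMol v2 produced both energies and geometries.

Gas-phase free energy (298 K and 1 atm, low modes after Grimme) is meant, counted from the starting minimum, except where stated; in that minimum the molecules form one complex.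

The computation shows a -1.5 kcal/mol reaction energy from start to end of the path, the products lying together as one complex. For the saddle point this step has a barrier that comes to 2.4 kcal/mol. The blind forecast of 2.0 kcal/mol for the barrier ended up 0.4 kcal/mol too low. The path was followed from a single starting conformer.

Next come the bonds that break. The reactants hold N6-H6 at 1.04 Å at the start of the path and N1-H1 at 1.05 Å at the start of the path. The optimised saddle point has N6-H6 of length 1.30 Å at the saddle point and N1-H1 at 1.21 Å at the saddle. Bond orders are of Wiberg's kind, by GFN2-xTB. In those terms the saddle point has N6-H6 with a bond order of 0.40 at the saddle and N1-H1 with a bond order of 0.52. The same structure shows C4-O9 with a bond order of 1.13 and O7-C10 with a bond order of 1.33.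

The bonds that form remain. The products hold O9-H6 at 1.00 Å at the path's end and H1-O7 at 1.00 Å at the path's product end. Now O9-H6: the transition state carries O9-H6 with a bond order of 0.47 in the transition state and O9-H6 at 1.18 Å at the transition state. The forecast of 1.10 Å for O9-H6 came out 0.08 Å too short. At O7 the computed saddle point has H1-O7 with a bond order of 0.36 and H1-O7 at 1.29 Å at the transition state. The forecast of 1.40 Å for H1-O7 lay 0.11 Å too long. The potential stands in for ωB97M-V in def2-TZVPD. A fit to DFT on related steps lowered the energy of the saddle point by three tenths of a kcal/mol.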